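`C=[C:3](C/[C:1](C)=[N:6]\O)[CH:4]=O`

Four bonds have to be dealt with. C1-C3 forms, C4-N6 forms, C3-C4 breaks, and C1-N6 drops to a single bond. In the reactant `C=[C:3](C/[C:1](C)=[N:6]\O)[CH:4]=O` the formyl carbon C4 hangs on the alkene carbon C3, and one methylene group links C3 to the oxime carbon C1. In the product `C=[C:3]1C[C:1]1(C)[N:6](O)[CH:4]=O` the formyl group stands on N6, and a ring of three carbons has closed, with the methylidene group kept on it. So the formyl group passes from carbon to nitrogen in the same step in which the small ring is made. At the saddle point the reacting atoms C1, C3, C4 and N6 form a ring of four atoms.

What has to be known before any energy is quoted? The convention: the level is B3LYP-D3(BJ)/def2-SVP in the gas phase and the energies are given in electronic energy, unless something else is named; a barrier is counted from the minimum at the reactant end of the path. The saddle point and the minima on both sides were optimised there, and every other level is a single point on those geometries.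

A sceptic then asks how firmly the barrier of this step is tied to the level chosen. How does the number differ when the dispersion term is left out? How does it differ at the two levels with the triple-zeta basis set? These are questions for the calculation alone.

Start with the dispersion term: at B3LYP-D3(BJ)/def2-SVP, in electronic energy, the D3(BJ) dispersion term moves the barrier, counted from the minimum at the reactant end of the path, by 0.5 kcal/mol, which counts as about the same. Next comes the change of level on the same geometries: going from B3LYP-D3(BJ)/def2-SVP to M06-2X/def2-TZVP//B3LYP-D3(BJ)/def2-SVP, in electronic energy in the gas phase, lowers the barrier, counted from the minimum at the reactant end of the path, by 4.2 kcal/mol. For the remaining level, going from B3LYP-D3(BJ)/def2-SVP to ωB97M-V/def2-TZVP//B3LYP-D3(BJ)/def2-SVP, in electronic energy in the gas phase, lowers the barrier, counted from the minimum at the reactant end of the path, by 2.3 kcal/mol.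

With the shifts told, what are the barriers themselves? For this formyl transfer with ring closure, the barrier in electronic energy above the minimum at the reactant end of the path in the gas phase, always with the saddle point and the minima on both sides as optimised at B3LYP-D3(BJ)/def2-SVP, comes to 81.5 kcal/mol at B3LYP-D3(BJ)/def2-SVP, 82.0 kcal/mol at B3LYP/def2-SVP, 77.3 kcal/mol at M06-2X/def2-TZVP and 79.2 kcal/mol at ωB97M-V/def2-TZVP.

And how does the product lie against the reactant? The geometry's own level yields a reaction energy of 21.5 kcal/mol in electronic energy between the minima at the two ends of the path at B3LYP-D3(BJ)/def2-SVP in the gas phase. With the dispersion term left out, the result is a reaction energy of 21.4 kcal/mol in electronic energy between the minima at the two ends of the path at B3LYP/def2-SVP//B3LYP-D3(BJ)/def2-SVP in the gas phase. The single points then bring a reaction energy of 19.4 kcal/mol in electronic energy between the minima at the two ends of the path at M06-2X/def2-TZVP//B3LYP-D3(BJ)/def2-SVP in the gas phase and a reaction energy of 22.0 kcal/mol in electronic energy between the minima at the two ends of the path at ωB97M-V/def2-TZVP//B3LYP-D3(BJ)/def2-SVP in the gas phase.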